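`N1[C@H:8]2[C@@H:1]1[C@H:5]1N[C@@H:7]21`

Bonds to keep track of: C8-C1, C5-C7, C8-C7 and C1-C5, all in this step: `N1[C@H:8]2[C@@H:1]1[C@H:5]1N[C@@H:7]21>>N1[CH:8]=[CH:7]N[CH:5]=[CH:1]1`. In this step, as in every member of its class, two carbon-carbon bonds break and two carbon-carbon single bonds become double bonds; the members are steps that start from one molecule, all from two public data sets and recomputed here. For the class it counts which bonds change and which of them share an atom, nothing else in the molecule; no member has more than 10 non-hydrogen atoms. The reactant is a tricyclic diamine: a four-membered carbon ring, running C8, C1, C5, C7 in that order, with two aziridine rings fused onto it. One nitrogen bridges C8 and C1, the other bridges C5 and C7, and each nitrogen carries one hydrogen and is neutral. Every one of the four ring carbons bears one hydrogen, one nitrogen and two carbon neighbours, and all four are stereocentres. The two three-membered rings sit on edges of the carbon ring that share no atom, so C8-C1 and C5-C7 are the edges shared between rings, while C8-C7 and C1-C5 belong to the four-membered ring alone. C8-C1 breaks and C5-C7 breaks; C8-C7 rises to a double bond and C1-C5 rises to a double bond. New in the product is a six-membered ring of four carbons and two nitrogens, with a pair of carbons between the nitrogens on each side, and each of the four carbons now bears one hydrogen, one nitrogen and one double-bonded carbon neighbour. Electronic energies in the gas phase, barriers from the minimum at the reactant end of the path; both levels on geometries from B3LYP-D3(BJ)/def2-SVP. At B3LYP/def2-SVP this step's barrier is 48.8 kcal/mol, at B3LYP-D3(BJ)/def2-SVP 48.6 kcal/mol: a move by -0.2 kcal/mol. Among the 67 steps of its class computed alike the median move is -0.5 kcal/mol; between -1.0 kcal/mol and -0.1 kcal/mol lie eight of ten: this step lies inside that span. A small median move, -0.5 kcal/mol: the allowance is what to mind; the barrier at B3LYP-D3(BJ)/def2-SVP of a next step computed alike is estimated by its barrier at B3LYP/def2-SVP with the class's median added, give or take 0.5 kcal/mol: it held in eight of ten or more of these steps. Taken as it is, this step's barrier at B3LYP/def2-SVP misses the one at B3LYP-D3(BJ)/def2-SVP by 0.2 kcal/mol; adding the median gives 48.3 kcal/mol and leaves 0.3 kcal/mol: within the allowance; here the barrier at B3LYP/def2-SVP taken as it is lies nearer than the sum. This step is one of the 67 steps counted.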